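I start with what is drawn. The amino member is `[H]/N=[C:1]1/[C:2](N)=[CH:5]N[C:9]1=C` and the methyl member is `[H]/N=[C:1]1\[C:9](=C)N[CH:5]=[C:2]1C`. Each is a five-membered ring with an imine group on C1 and a methylene group on C9. The ring nitrogen joins C9 and C5. The one group that varies sits on C2. C2 is bonded to C1 and to C5, and it is a neighbour of both ends of the rearrangement.

Now the step itself. C1-C9 breaks. C9-C5 forms. The ring nitrogen, C9 and C5 then make up a three-membered ring, C2-C5 drops to a single bond, and C1 becomes the middle carbon of a cumulated unit, as in `C=C1NC1C(N)=C=N`. At the saddle point the reacting atoms form a ring of four atoms.

What would one expect from the group on C2? The forecaster reasoned that a donor on C2 would push electron density onto C5. It reasoned that the amino group should do this more strongly than the methyl group. The forecaster thought that the amino group would also conjugate into the growing cumulated unit. The forecaster judged that extra conjugation in the amino reactant would work the other way, but that the help at the saddle point should outweigh it. The forecaster expected the amino member to have the lower barrier, by a moderate margin.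

I fix the convention before any energy: energies are given in electronic energy at ωB97M-V/def2-TZVP//B3LYP-D3(BJ)/def2-SVP in the gas phase, unless something else is named, and a barrier is counted from the minimum at the reactant end of the path. On the order of the two members, the blind forecast that the amino member would have the lower barrier holds: the barrier in electronic energy above the minimum at the reactant end of the path at ωB97M-V/def2-TZVP//B3LYP-D3(BJ)/def2-SVP in the gas phase for the amino member, 92.7 kcal/mol, is lower than that for the methyl member, 97.2 kcal/mol. As for the size of the gap, the blind forecast of 3.0 kcal/mol for the gap by which the amino member would lie below the other, both barriers taken in electronic energy above the minimum at the reactant end of the path at ωB97M-V/def2-TZVP//B3LYP-D3(BJ)/def2-SVP in the gas phase, came out 1.5 kcal/mol too small, which counts as a hit. I commit to the difference as the calculation has it: the barrier in electronic energy above the minimum at the reactant end of the path at ωB97M-V/def2-TZVP//B3LYP-D3(BJ)/def2-SVP in the gas phase of the amino member lies 4.5 kcal/mol below that of the methyl member.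

Next I look at each saddle point. The group stands next to C5. I ask about C9-C5 at once. In the optimised structures C9-C5 at the transition state of the amino member, 1.63 Å, is shorter than that bond at the transition state of the methyl member, 1.70 Å. Then the bond to C1, where C1-C9 at the transition state of the methyl member, 2.02 Å, is longer than that bond at the transition state of the amino member, 1.96 Å.

How far have the bonds come? For that I need a definition: the bond orders are of Wiberg's kind, in the IAO basis, at B3LYP-D3(BJ)/def2-SVP. Side by side, the mean share of their change in bond order that the two forming and breaking bonds have made at the transition state of the methyl member, 60%, and that at the transition state of the amino member, 63%, are about the same. On how evenly the two bonds change, the synchronicity at the transition state of the methyl member, 0.99, is larger than that at the transition state of the amino member, 0.90. For the place of each saddle point on its path, the transition state of the amino member is late, and the transition state of the methyl member is central.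

Where does the step end? At the product side the reaction energy in electronic energy between the minima at the two ends of the path at ωB97M-V/def2-TZVP//B3LYP-D3(BJ)/def2-SVP in the gas phase for the amino member, 54.5 kcal/mol, is higher than that for the methyl member, 51.4 kcal/mol.

Does the C9-C5 distance go along with the barrier here?

In this pair the lower barrier in electronic energy above the minimum at the reactant end of the path at ωB97M-V/def2-TZVP//B3LYP-D3(BJ)/def2-SVP in the gas phase goes with the shorter C9-C5 distance at the transition state.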